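`COC(=O)C[C:8]#[N+:7][N-:6][CH:3]=[CH2:9]`

Which bonds have to be made and broken when C8 and C9 are joined in `COC(=O)C[C:8]#[N+:7][N-:6][CH:3]=[CH2:9]>>COC(=O)C[C:8]1=[N:7][N:6]=[CH:3][CH2:9]1`?

As drawn, from left to right, this step is a 1,5-electrocyclisation of an N-vinyl nitrile imine.

One bond is made: C8-C9 forms, a new bond between two carbons that are unconnected in the reactant. No pair of bonded atoms comes apart, so no bond breaks outright. Three drawn bonds change their order instead: N6-C3 rises to a double bond, C3-C9 drops to a single bond, and C8-N7, a triple bond in the reactant, drops to a double bond. N6-N7 is drawn as a single bond on both sides of the arrow.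

What sits at the reacting atoms in the reactant? They form an open chain of five atoms: C8, N7, N6, C3 and C9. C8 carries a methylene group that leads on to a methyl ester, and it is triply bonded to N7, which bears the formal positive charge. N6 bears the formal negative charge and holds the vinyl group through C3. C3 carries one hydrogen, and C9 is the methylene end of the vinyl group, with two hydrogens.

What is new in the product? The two ends of that chain are joined, so a five-membered ring closes, made of three carbons and two nitrogens. The formal charges are gone. C9 is now a ring methylene lying between C3 and C8, and the ester side chain stays on C8, with none of its own bonds changed.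

Barriers from the reactant at its lowest located minimum, in electronic energy, in the gas phase, on geometries optimised at B3LYP-D3(BJ)/def2-SVP.

This step's barrier is 16.8 kcal/mol at B3LYP-D3(BJ)/def2-SVP and 15.5 kcal/mol at B3LYP-D3(BJ)/def2-TZVP: it moves by -1.3 kcal/mol.

The 100 steps of its class computed alike show -1.2 kcal/mol in the median for that change, eight of ten between -1.5 kcal/mol and -0.8 kcal/mol: this step lies inside that span.

What to allow for on a next step of this class computed alike: 0.4 kcal/mol around the barrier at B3LYP-D3(BJ)/def2-SVP with the class's median added, as in eight of ten or more of these steps.

For this step too the sum came within the allowance: 15.6 kcal/mol, 0.1 kcal/mol from its barrier at B3LYP-D3(BJ)/def2-TZVP; taken as it is, the barrier at B3LYP-D3(BJ)/def2-SVP misses that at B3LYP-D3(BJ)/def2-TZVP by 1.3 kcal/mol; this step is one of the 100 steps counted.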